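In `COC(=O)Oc1ccc([C:6]#[N+:1][S-:9])cc1.[CH:8]#[CH:5]>>COC(=O)Oc1ccc(-[c:6]2[n:1][s:9][cH:5][cH:8]2)cc1`, what does it take to make C6-C8 and S9-C5, and what becomes of the other bonds at those atoms?

The step drawn here, read from left to right, is a 1,3-dipolar cycloaddition of a nitrile sulfide to an alkyne.

Two bonds form, C6-C8 and S9-C5, and no drawn bond breaks outright. The nitrile sulfide brings the chain C6, N1, S9: C6-N1 is a triple bond and N1-S9 a single bond, with a formal positive charge on N1 and a formal negative charge on S9. The other molecule is acetylene, whose carbons C8 and C5 are held by a triple bond and bear one hydrogen each. C6 carries a benzene ring, and the position para to C6 on that ring carries the oxygen of a methyl carbonate group. S9 has N1 as its one neighbour. The new bond C6-C8 ties the nitrile carbon to one acetylene carbon, and the new bond S9-C5 ties the sulfur to the other. The chain and the acetylene unit close into a five-membered ring, an isothiazole, in which S9 is bonded to N1 and C5, and C6 to N1 and C8. Written with alternating bonds, that ring has a double bond at C6-N1 and another at C8-C5, each of them a triple bond in the reactants. The formal charges on N1 and S9 are gone in the product.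

Every barrier is taken from the separated molecules; no structure was relaxed in a solvent model: each such model acts on the gas-phase geometries as they are; every barrier here is an electronic energy at B3LYP-D3(BJ)/def2-SVP. This step has a barrier of 6.5 kcal/mol in the gas phase and one of 7.8 kcal/mol in a conductor-like polarizable continuum model of toluene; the shift with the change of medium is +1.3 kcal/mol. Looking at all 413 counted steps of this class, the shift of the barrier has +1.3 kcal/mol as its median and +1.0 kcal/mol to +2.0 kcal/mol as the span of eight in ten; this step, itself counted, lies within that span. Where a further step of this class comes in, the class's rule gives that step's barrier in the conductor-like model of toluene as the one in the gas phase plus 1.3 kcal/mol, in most cases within 0.7 kcal/mol, the span's greatest distance from the median; the margin is as wide as the shift scatters in the class and says nothing of a model's accuracy; the margin of this class is larger than half of its median shift (0.7 kcal/mol against 1.3 kcal/mol): in eight of ten counted steps the barrier shifts the same way, by +1.0 kcal/mol at one end and +2.0 kcal/mol at the other. Put to this step, the rule gives 6.5 kcal/mol plus 1.3 kcal/mol, or 7.8 kcal/mol: to the tenth the barrier computed in the conductor-like model of toluene; without the 1.3 kcal/mol of the rule the gap is 1.3 kcal/mol.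

How often such an estimate holds was counted on some computed cases of the class; for further cases it may hold less often.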